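The question is what happens, and between which atoms, in the step `N=[C:4]=[N:8][C:9](=O)[CH3:3]>>[H]/N=[C:4](\[N:8]=[C:9]=O)[CH3:3]`. The bonds change in a ring of four reacting atoms at the saddle point: C3, C4, N8 and C9. The steps of one class all share one pattern of changing bonds between the same elements; in this step a carbon-carbon bond forms, a carbon-carbon bond breaks, a carbon-nitrogen single bond becomes a double bond and a carbon-nitrogen double bond becomes a single bond; the members are steps that start from one molecule, taken from two public data sets and computed anew. The class takes in which changing bonds share an atom and leaves out all else in a structure; in size the members go up to 10 non-hydrogen atoms.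

The reactant is an acylated carbodiimide: an acetyl group stands on N8 of a chain made up of N8, C4 and a terminal nitrogen, and that terminal nitrogen bears one hydrogen. C4 carries double bonds to N8 and to the terminal nitrogen. C9 is the carbonyl carbon of the acetyl group, bonded to its oxygen, to N8 and to the methyl carbon C3, which bears three hydrogens. N8 bears no hydrogen. In the step, C3-C9 breaks and the new bond C3-C4 forms. C9-N8 rises to a double bond, and N8-C4 drops to a single bond. The product is an isocyanate: C9 now bears the oxygen and N8, each by a double bond. C4 now bears the methyl group, N8 by a single bond, and the terminal nitrogen with its hydrogen by a double bond, as an imine group.

In this class one molecule passes through the saddle point; level, geometries and harmonic frequencies: B3LYP-D3(BJ)/def2-SVP, gas phase; both barriers count from the minimum at the reactant end of the path. Zero-point energy is what a molecule's vibrations keep at absolute zero; a barrier takes in its change from starting point to saddle point. This step has an electronic barrier of 69.2 kcal/mol; with zero-point energy it stands at 67.4 kcal/mol: a correction of -1.8 kcal/mol. -2.6 kcal/mol is the median correction over 139 of the class's steps, and -3.7 kcal/mol to -1.7 kcal/mol holds four in five of them; the step told here lies inside that range. Taking 2.6 kcal/mol off the electronic barrier of each of these steps gave the one with zero-point energy to within 1.1 kcal/mol in at least four cases in five: the margin to keep. Tried on this step: 69.2 kcal/mol with 2.6 kcal/mol taken off comes to 66.6 kcal/mol; the calculation gives 67.4 kcal/mol: 0.8 kcal/mol off, inside the margin.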